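`CC(C)(C)[C:2]([CH:9]=[CH2:3])=[CH2:7].N#C[C:5]#[CH:6]>>CC(C)(C)[C:2]1=[CH:9][CH2:3][C:5](C#N)=[CH:6][CH2:7]1`

`C[Si](C)(C)[C:2]([CH:9]=[CH2:3])=[CH2:7].N#C[C:5]#[CH:6]>>C[Si](C)(C)[C:2]1=[CH:9][CH2:3][C:5](C#N)=[CH:6][CH2:7]1`

One class holds both reactions shown: taken from left to right as drawn, either one is a Diels-Alder reaction with an alkyne as the dienophile.

Notes to self: one change between the two structures. The group on C2 is tert-butyl in the tert-butyl member and trimethylsilyl in the trimethylsilyl member. The left-hand side of each has two molecules. One is a diene, the chain C7, C2, C9, C3, with double bonds C2-C7 and C3-C9 and the varied group on C2. The other is an alkyne, C5-C6, with the cyano group on C5. The right-hand side of each is one molecule, a six-membered ring of C2, C9, C3, C5, C6 and C7.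

The bond changes are the same for both members. New on the right are C3-C5 and C7-C6, the two bonds that form. No bonded pair of atoms comes apart. C3-C9 drops to a single bond, C2-C7 drops to a single bond, and C5-C6 goes from triple to double, while C9-C2 rises to a double bond.

The varied group stays on C2 on both sides, so it sits directly on an atom whose bonds change: C2 is an end of both C9-C2 and C2-C7. C2 holds neither new bond. C7, one end of C7-C6, is next to C2. C3, one end of C3-C5, is separated from C2 by C9.

The structures of reactants and products were optimised once, at B3LYP-D3(BJ)/def2-SVP, and their harmonic frequencies come from that level too; only the kind of energy changes; level and medium stay B3LYP-D3(BJ)/def2-SVP and the gas phase; two reaction energies within 1.0 kcal/mol of each other are too close to call; otherwise the more negative one is named as the lower; a reaction energy is, for both members, the difference between the separate, relaxed molecules of the two sides, left-hand side subtracted from right-hand side; a molecule's zero-point-corrected energy takes in, beside the electronic energy, the energy that its harmonic vibrations keep at absolute zero.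

In electronic energy the tert-butyl member shows a reaction energy of -71.7 kcal/mol, the trimethylsilyl member one of -70.0 kcal/mol: a difference of 1.7 kcal/mol, and the tert-butyl member lies lower.

In the zero-point-corrected energy, -66.6 kcal/mol is computed as the reaction energy of the tert-butyl member, -65.2 kcal/mol as that of the trimethylsilyl member; the difference comes to 1.4 kcal/mol, and the lower value belongs to the tert-butyl member.

Subtracting the tert-butyl member's reaction energy from the trimethylsilyl member's gives the energy of a formal exchange: the trimethylsilyl member's reaction forwards, the tert-butyl member's backwards.

The shifts from electronic energy to the zero-point-corrected energy are +5.1 kcal/mol (the tert-butyl member) and +4.8 kcal/mol (the trimethylsilyl member); the difference between the two changes by 0.3 kcal/mol, from +1.7 kcal/mol to +1.4 kcal/mol.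

For 112 counted pairs from 157 reactions of the class, this change of the kind of energy shifts a reaction energy by 4.7 kcal/mol and the difference within a pair by 0.2 kcal/mol, median sizes; in eight pairs out of ten the difference changes by at most 0.4 kcal/mol; for the 92 pairs that can be ranked in electronic energy, the ranking in the zero-point-corrected energy is the same in 90, reversed in none and too close to call in 2; this pair was itself counted for the class.

For a pair of the class that was not counted, the difference in electronic energy serves as the estimate in the zero-point-corrected energy, to within 0.4 kcal/mol eight times out of ten; in 90 of the 92 ranked pairs the lower member stays the same; a difference changes by 0.2 kcal/mol in the median, a reaction energy on its own shifts by 4.7 kcal/mol: at least twice as much; the accuracy of the harmonic treatment is not what these counts test.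

This pair: a change of 0.3 kcal/mol in the difference, within the 0.4 kcal/mol that covers eight pairs in ten; the ranking is the same both times: the tert-butyl member lies lower in electronic energy and in the zero-point-corrected energy.

How often such an estimate holds was counted on some computed cases of the class; for further cases it may hold less often.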